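`Br[C:9]#[N+:4][O-:3].N#CC[N:5]=[CH2:7]`

Two new bonds to make: C9-N5 and O3-C7. Nothing is drawn as breaking outright, but C9-N4 is drawn triple on the left and double on the right, and N5-C7 is drawn double on the left and single on the right. O3-N4 is drawn single on both sides. The step as drawn: `Br[C:9]#[N+:4][O-:3].N#CC[N:5]=[CH2:7]>>N#CC[N:5]1[C:9](Br)=[N:4][O:3][CH2:7]1`.

Reading the partners. In `[O-:3][N+:4]#[C:9]Br`, bromine sits on C9, C9 is triple-bonded to N4, and N4 is bonded to O3, with the positive formal charge on N4 and the negative one on O3. In `[CH2:7]=[N:5]CC#N`, C7 is the methylene end of the double bond to N5, and N5 also carries a methylene group bearing the cyano group. The new bonds join C9 to N5 and O3 to C7, so the chain C9, N4, O3 bridges the two atoms of the imine double bond.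

The product `N#CC[N:5]1[CH2:7][O:3][N:4]=[C:9]1Br` holds a five-membered ring. Going round it: N5, C9, N4, O3, C7. In that ring, N4 keeps a double bond to C9, and O3 sits between N4 and C7. C9 still carries the bromine, and N5 still carries the side chain with the cyano group. The formal charges on N4 and O3 are gone on the right.

As drawn, from left to right, this step is a 1,3-dipolar cycloaddition of a nitrile oxide to an imine.

Now the path. For these notes, energies are given in electronic energy at B3LYP-D3(BJ)/def2-SVP in the gas phase, unless something else is named, and a barrier is counted from the complex of the two partners. Also, by bond order is meant the Wiberg bond order in the IAO basis.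

The bonds to look at are C9-N5 and O3-C7. At 1% of the stretch of the path in which the bonds change the electronic energy at B3LYP-D3(BJ)/def2-SVP in the gas phase is 6.8 kcal/mol above the complex of the two partners, with C9-N5 at 2.47 Å (bond order 0.06), O3-C7 at 2.58 Å (0.06).

How high is the climb? The calculation gives a barrier in electronic energy above the complex of the two partners at B3LYP-D3(BJ)/def2-SVP in the gas phase that comes to 12.0 kcal/mol. Right beside it stands a barrier in electronic energy above the complex of the two partners at ωB97M-V/def2-TZVP//B3LYP-D3(BJ)/def2-SVP in the gas phase that comes to 15.1 kcal/mol.

Where does the transition state lie? The transition state comes at 28% of the stretch of the path in which the bonds change. On the second measure, judged by how far the bond changes have come at the transition state, 24% on average (under 40% early, over 60% late), the transition state is early; the per cent of the stretch says where it lies on the way, which is another measure. The path runs in one stage.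

What do C9-N5 and O3-C7 look like toward the other end of the stretch? At 98% of the stretch of the path in which the bonds change the electronic energy at B3LYP-D3(BJ)/def2-SVP in the gas phase is 33.7 kcal/mol below the complex of the two partners, with C9-N5 at 1.43 Å (bond order 1.03), O3-C7 at 1.47 Å (0.91). At 98% of that stretch the path is not yet at its end: the energy there lies 5.0 kcal/mol above the minimum at the product end of the path. The step as a whole has a reaction energy in electronic energy between the minima at the two ends of the path at B3LYP-D3(BJ)/def2-SVP in the gas phase that comes to -38.7 kcal/mol.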